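The bonds to be made and broken carry their atom labels in the reaction as drawn, `FC(F)[C:6]#[N+:8][S-:7].CN(c1ccccc1)[C:9]#[N:2]>>CN(c1ccccc1)[c:9]1[s:7][n:8][c:6](C(F)F)[n:2]1`. As drawn, from left to right, this step is a 1,3-dipolar cycloaddition of a nitrile sulfide to a nitrile. Two bonds form, C6-N2 and S7-C9, and the drawing marks no bond as broken outright. The nitrile sulfide `FC(F)[C:6]#[N+:8][S-:7]` brings a chain of three reacting atoms: C6, N8 and S7. C6 carries a difluoromethyl group and is joined to N8 by a triple bond. N8 bears a formal positive charge, and S7, bonded to N8 alone, bears a formal negative charge. The nitrile `CN(c1ccccc1)[C:9]#[N:2]` brings two reacting atoms, C9 and N2, joined by a triple bond. N2 is the terminal atom and carries no substituent. C9 carries an amino nitrogen that bears a methyl group and a phenyl group, and the bonds of that amino group are the same on both sides of the arrow. The new bond C6-N2 joins the carbon end of the nitrile sulfide to the nitrogen end of the nitrile, and the new bond S7-C9 joins the sulfur end to the nitrile carbon. C6-N8 and N2-C9, both triple bonds on the left, stand as ring bonds on the right, and each drops in order. The product `CN(c1ccccc1)[c:9]1[n:2][c:6](C(F)F)[n:8][s:7]1` is a neutral thiadiazole with a five-membered ring, and it has no formal charges. In that ring, C6 keeps the difluoromethyl group and C9 keeps the amino group, while S7 now bears a carbon neighbour.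

Gas phase, electronic energies, barriers from the separated molecules; the geometries come from B3LYP-D3(BJ)/def2-SVP. +4.1 kcal/mol: by so much this step's barrier moves from B3LYP-D3(BJ)/def2-SVP, 2.3 kcal/mol, to ωB97M-V/def2-TZVP, 6.4 kcal/mol. The class's own record, 32 steps computed alike: a median move of +3.6 kcal/mol, eight of ten from +2.9 kcal/mol to +4.1 kcal/mol: this step lies at the upper edge of that span. A next step of this class computed alike: its barrier at B3LYP-D3(BJ)/def2-SVP plus the class's median, give or take 0.7 kcal/mol, is what to expect at ωB97M-V/def2-TZVP: it held in eight of ten or more of these steps. For this step too the sum came within the allowance: 5.9 kcal/mol, 0.5 kcal/mol from its barrier at ωB97M-V/def2-TZVP; without the median added the miss is 4.1 kcal/mol; this step is one of the 32 steps counted.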